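Problem. Dihydrogen adds to an aziridine that bears an imine side chain: `[H]/[N:5]=[C:8](\C)[C:2]1(C)N[CH:6]1O.[H][H]>>C/[C:8]([NH2:5])=[C:2](/C)N[CH2:6]O`. How high is the barrier of this step, and where between the two sides does the transition state stand? Energies are given in electronic energy at B3LYP-D3/TZVP in the gas phase, unless something else is named, and a barrier is counted from the separate reactants, each as the data set optimised it on its own. The energies are the RGD1 data set's own, at B3LYP-D3/TZVP; the set assigned the saddle point to this reaction with a trained classifier and reports no path followed from it at a DFT level; bond orders and charges are ours, at B3LYP-D3(BJ)/def2-SVP on the data set's geometries.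

Solution. The drawn structures give the bonds. In the reactant `[H]/[N:5]=[C:8](\C)[C:2]1(C)N[CH:6]1O`, C2 and C6 belong to a three-membered ring with a nitrogen atom; C6 carries the hydroxyl group, and C2 carries a methyl group and the imine carbon C8. In the product `C/[C:8]([NH2:5])=[C:2](/C)N[CH2:6]O` the ring is open. C6-Ha forms and N5-Hb forms, while Hb-Ha breaks and C6-C2 breaks. The double bond C8-N5 drops to a single bond, and C2-C8 rises to a double bond. The six reacting atoms Ha, Hb, N5, C8, C2 and C6 close a ring at the saddle point, so the question is what it costs to split dihydrogen between a nitrogen and a carbon.

The forecaster reasoned that dihydrogen, unpolar and strongly bound, should demand much distortion and a tightly ordered saddle point. Against this it expected help from the opening of the small ring, from the new alkene next to two nitrogen atoms and from the two new bonds to hydrogen. The forecaster thought that the hydroxyl group and the ring nitrogen would support positive character growing at C6. The barrier was therefore expected to stay below that of a plain hydrogenation of an unstrained diene.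

The calculation gives a barrier of 54.2 kcal/mol in electronic energy at B3LYP-D3/TZVP in the gas phase (above the separate reactants, each as the data set optimised it on its own). On that height, the blind forecast of 42.0 kcal/mol for the barrier in electronic energy at B3LYP-D3/TZVP in the gas phase (above the separate reactants, each as the data set optimised it on its own) came out 12.2 kcal/mol too low. For the balance of the two sides the calculation gives a reaction energy of -37.5 kcal/mol in electronic energy at B3LYP-D3/TZVP in the gas phase (between the molecules of the two sides, each as the data set optimised it on its own). The back reaction faces a 91.7 kcal/mol reverse barrier in electronic energy at B3LYP-D3/TZVP in the gas phase (above the product as the data set optimised it on its own).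

The next question is the geometry of the six-membered array. The forecaster expected only a moderate stretch of the bond in dihydrogen, since it pictured the electrons as pulled toward both ends alike. It expected the new bond at C6 to remain long, because the nitrogen end should be helped by its lone pair. The calculated saddle point shows lengths of 1.84 Å for C6-Ha and 1.15 Å for N5-Hb and 1.21 Å for Hb-Ha and 1.87 Å for C6-C2 at the transition state. On the bond within dihydrogen, the forecast of 0.98 Å for Hb-Ha came out 0.23 Å too short. On the new bond to carbon, the forecast of 1.55 Å for C6-Ha came out 0.29 Å too short.

How far has each bond come? Here by bond order is meant the Wiberg bond order in the IAO basis, by charge the IAO charge, at B3LYP-D3(BJ)/def2-SVP on the data set's geometries. On the two bonds of Hb: Hb-Ha stands at 70% of its change in bond order at the transition state, and N5-Hb stands at 69% of its change in bond order. At the carbon end, C6-Ha stands at 36% of its change in bond order, and C6-C2 stands at 54% of its change in bond order. The two hydrogens differ in charge: the calculation gives Ha with a charge of -0.26 e and Hb with a charge of 0.18 e. The forecaster's picture of the electrons as pulled toward both ends alike did not hold. The atom that receives Ha appears as C6 with a charge of 0.20 e. The relay between the ends shows a bond order of 1.33 for C8-N5 and a bond order of 1.35 for C2-C8. For the array as a whole, on average the four forming and breaking bonds stand at 57% of their change in bond order, and the calculation gives a synchronicity of 0.86 at the transition state.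

The answer: a barrier of 54.2 kcal/mol in electronic energy at B3LYP-D3/TZVP in the gas phase (above the separate reactants, each as the data set optimised it on its own); a central transition state. A second calculation, at the more reliable ωB97M-V/def2-TZVP//B3LYP-D3(BJ)/def2-SVP and with each molecule at its lowest located minimum, gives this step a forward barrier of 64.6 kcal/mol.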